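Before any energy is quoted, what do the drawn structures themselves say? The reactant `C[c:8]1[cH:4]c(N)[nH:6][cH:3]1` is a five-membered ring holding one nitrogen, N6, which carries a hydrogen. C8 bears a methyl group, C4 bears the hydrogen H4, and the ring carbon between C4 and N6 bears an amino group. C3 sits between C8 and N6 and carries a hydrogen of its own. C8 and C4 are direct neighbours in the ring.

What has to happen to reach the product `C[C@@H:8]1[C-:4]=C(N)[NH:6][CH+:3]1`? There the former H4 stands on C8, next to the methyl group. The C4-H4 bond breaks and the C8-H4 bond forms, so the hydrogen passes from one ring carbon to the adjacent one. As drawn, C4 is left with a negative formal charge and C3 with a positive one, while C8 has become a carbon with four single bonds. The whole change reads `C[c:8]1[cH:4]c(N)[nH:6][cH:3]1>>C[C@@H:8]1[C-:4]=C(N)[NH:6][CH+:3]1`.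

A sceptic asks next what a barrier for this step refers to. From which point is it counted, in which kind of energy, and on whose structures? The convention has to be fixed at once: barriers are counted from the minimum at the reactant end of the path; unless something else is named they are given in electronic energy, in the gas phase, at B3LYP-D3(BJ)/def2-SVP. The saddle point and the minima on both sides were optimised at that level, and every other level named below is a single point on those structures.

How high is the barrier at the level of the geometries, and what lies at the product end? For the hydrogen shift the calculation finds a barrier in electronic energy above the minimum at the reactant end of the path at B3LYP-D3(BJ)/def2-SVP in the gas phase that comes to 81.9 kcal/mol. The product minimum stands at a 77.9 kcal/mol reaction energy in electronic energy between the minima at the two ends of the path at B3LYP-D3(BJ)/def2-SVP in the gas phase.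

How much of this number belongs to the chosen level? The closest relative by name comes next, the same level without its dispersion term. Here the single points yield a barrier in electronic energy above the minimum at the reactant end of the path at B3LYP/def2-SVP//B3LYP-D3(BJ)/def2-SVP in the gas phase that comes to 82.0 kcal/mol, beside a 78.1 kcal/mol reaction energy in electronic energy between the minima at the two ends of the path at B3LYP/def2-SVP//B3LYP-D3(BJ)/def2-SVP in the gas phase. Set against the geometries' own level, in electronic energy in the gas phase, the change from B3LYP-D3(BJ)/def2-SVP to B3LYP/def2-SVP//B3LYP-D3(BJ)/def2-SVP moves the barrier, counted from the minimum at the reactant end of the path, by 0.1 kcal/mol, which counts as about the same.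

What does a level of another name, with another basis set, say of the same saddle point? The next one returns a barrier in electronic energy above the minimum at the reactant end of the path at M06-2X/def2-TZVP//B3LYP-D3(BJ)/def2-SVP in the gas phase that comes to 81.3 kcal/mol. Its value for the step as a whole is a 77.0 kcal/mol reaction energy in electronic energy between the minima at the two ends of the path at M06-2X/def2-TZVP//B3LYP-D3(BJ)/def2-SVP in the gas phase. As for the difference, in electronic energy in the gas phase, the change from B3LYP-D3(BJ)/def2-SVP to M06-2X/def2-TZVP//B3LYP-D3(BJ)/def2-SVP moves the barrier, counted from the minimum at the reactant end of the path, by 0.7 kcal/mol, which counts as about the same.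

One level remains to be asked. It puts the hydrogen shift at a barrier in electronic energy above the minimum at the reactant end of the path at ωB97M-V/def2-TZVP//B3LYP-D3(BJ)/def2-SVP in the gas phase that comes to 80.1 kcal/mol, with a 75.1 kcal/mol reaction energy in electronic energy between the minima at the two ends of the path at ωB97M-V/def2-TZVP//B3LYP-D3(BJ)/def2-SVP in the gas phase. Against the starting value, in electronic energy in the gas phase, the change from B3LYP-D3(BJ)/def2-SVP to ωB97M-V/def2-TZVP//B3LYP-D3(BJ)/def2-SVP lowers the barrier, counted from the minimum at the reactant end of the path, by 1.8 kcal/mol.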